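The step as drawn is `C[CH:4]([O:1]N)[CH2:2][NH2:9]>>C[CH:4]([NH2:9])[CH2:2][O:1]N`: in the reactant a methyl group and one hydrogen sit on C4, two hydrogens sit on C2, and C4 and C2 are neighbours in the chain. A carbon-nitrogen bond forms, a carbon-oxygen bond forms, a carbon-nitrogen bond breaks and a carbon-oxygen bond breaks: this step and the other members of its class, steps that start from one molecule, taken from two public data sets and computed anew, share this pattern of bonds. Of a structure only the changing bonds, and which of them have an atom in common, decide on membership; 9 non-hydrogen atoms is the largest member's size.

The reactant `C[CH:4]([CH2:2][NH2:9])[O:1]N` is one neutral open-chain molecule with three carbons in a row and no ring. C4 is the branched carbon, bound to the methyl group, to C2 and to O1. O1 carries an amino group of its own, and that nitrogen has no label, as none of its bonds changes. C2 is a methylene carbon, bound to C4 and to N9, and N9 is a primary amine nitrogen with two hydrogens. The molecule has two nitrogens, and of these only N9 is a reacting atom. C4-O1 breaks and C2-N9 breaks; C4-N9 forms and C2-O1 forms. At the saddle point C4, O1, C2 and N9 form a ring of four atoms. In the product `C[CH:4]([NH2:9])[CH2:2][O:1]N`, C4 now bears N9 as a free amino group and C2 now bears O1. Reactant and product are isomers, with the same atoms joined in a different way.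

In this class one molecule passes through the saddle point; its barriers here are measured from the minimum at the reactant end of the path, at B3LYP-D3(BJ)/def2-SVP, on that level's own geometries and harmonic frequencies, the gas ideal at 1 atm, 298.15 K. A free energy of activation holds more than the electronic barrier: the changes in zero-point energy and thermal enthalpy, and the entropy change times minus the temperature. A correction of -3.5 kcal/mol leads from this step's barrier of 85.5 kcal/mol in electronic energy to 82.0 kcal/mol in free energy. Taken alone the entropy term amounts to -0.1 kcal/mol; with one molecule, translation is kept and rotation nearly so, and what changes is vibration. Counted over 104 of the class's steps, the correction has a median of -4.1 kcal/mol; the middle four fifths reach from -5.5 kcal/mol to -2.4 kcal/mol; the step told here lies inside that range. The rule to carry over: electronic barrier less 4.1 kcal/mol gives the barrier in free energy, within 1.7 kcal/mol for at least four in five counted steps. For this step the median correction gives 81.4 kcal/mol, the computed barrier 82.0 kcal/mol: a gap of 0.6 kcal/mol, inside the margin.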